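`O=c1o[cH:1][cH:6][cH:5][cH:3]1.C[C:4](c1ccc(F)cc1)=[CH2:8]>>C[C@@:4]1(c2ccc(F)cc2)[C@H:1]2OC(=O)[C@H:3]([CH:5]=[CH:6]2)[CH2:8]1`

`O=c1o[cH:1][cH:6][cH:5][cH:3]1.CN(C)C(=O)[C:4](C)=[CH2:8]>>CN(C)C(=O)[C@:4]1(C)[C@H:1]2OC(=O)[C@H:3]([CH:5]=[CH:6]2)[CH2:8]1`

The pair shown is made of two reactions of a single class: each time, from left to right as drawn, a Diels-Alder reaction of a 2-pyrone with an alkene.

Same in both: the left-hand side holds the same pyrone, a six-membered ring with one ring oxygen and a carbonyl carbon beside it. Going round its labelled carbons gives C1, C6, C5, C3; C1 carries the ring oxygen and C3 the carbonyl carbon. Also the same: its partner is an alkene with a methylene end, C8, double-bonded to C4, and C4 carries a methyl group. On the right-hand side of each reaction there is one bridged bicyclic molecule.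

Bond changes, once for both: C3-C8 forms and C1-C4 forms, and no bond is marked as breaking. Draw the pyrone with double bonds at C6-C1 and C3-C5. Then C6-C1 drops to a single bond, C3-C5 drops to a single bond, and C5-C6 rises to a double bond. In the alkene, C8-C4 drops to a single bond. C1 and C3 are now the bridgeheads, joined through the ring ester's oxygen and carbonyl carbon, through C6 and C5, and through C4 and C8.

The changed group is the other substituent on C4. The 4-fluorophenyl member has a 4-fluorophenyl group there, bound through a ring carbon. The dimethylcarbamoyl member has a dimethylcarbamoyl group, bound through its carbonyl carbon. On the left-hand side this group sits directly on C4, an alkene carbon. On the right-hand side it sits on C4 again, now an atom of the new C1-C4 bond, next to C1 and C8.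

Either member's reaction energy is a difference between the separate, relaxed molecules of the two sides: right-hand side less left-hand side; structures are not part of the comparison: reactants and products are those optimised at B3LYP-D3(BJ)/def2-SVP for both levels; lower means further towards the negative; at 1.0 kcal/mol or less apart, two reaction energies are too close to call; only the level changes; the reaction energies stay electronic and in the gas phase.

For the reaction energy at M06-2X/def2-TZVP the calculation returns -22.3 kcal/mol for the 4-fluorophenyl member and -26.0 kcal/mol for the dimethylcarbamoyl member; the two differ by 3.7 kcal/mol, with the dimethylcarbamoyl member the lower.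

The reaction energies at ωB97M-V/def2-TZVP are -26.6 kcal/mol (the 4-fluorophenyl member) and -29.5 kcal/mol (the dimethylcarbamoyl member): the dimethylcarbamoyl member is lower in reaction energy by 2.9 kcal/mol.

The difference, the dimethylcarbamoyl member's reaction energy less the 4-fluorophenyl member's, is itself a reaction energy: that of a formal exchange, the dimethylcarbamoyl member's reaction run forwards and the 4-fluorophenyl member's run backwards.

Between M06-2X/def2-TZVP and ωB97M-V/def2-TZVP the shifts in reaction energy are -4.3 kcal/mol for the 4-fluorophenyl member, -3.5 kcal/mol for the dimethylcarbamoyl member; the difference was -3.7 kcal/mol and becomes -2.9 kcal/mol: a change of 0.8 kcal/mol.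

In this class, where 168 pairs of 123 reactions are counted, this change of level shifts a reaction energy by 3.8 kcal/mol and the difference within a pair by 0.3 kcal/mol, median sizes; in eight pairs out of ten the difference changes by at most 0.5 kcal/mol; of 108 pairs with a lower member at M06-2X/def2-TZVP, that member is still the lower at ωB97M-V/def2-TZVP in 97, the other one in none, and the call is too close in 11; this pair was itself counted for the class.

If a further pair from the class is to be judged, the difference at M06-2X/def2-TZVP is kept as the estimate at ωB97M-V/def2-TZVP, with 0.5 kcal/mol either way covering eight cases out of ten; the ranking is kept in 97 of 108 ranked pairs; a difference changes by 0.3 kcal/mol in the median, a reaction energy on its own shifts by 3.8 kcal/mol: at least twice as much; the accuracy of either level is not what these counts test.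

For this pair the rule is off by 0.8 kcal/mol, a miss outside the 0.5 kcal/mol that covers eight pairs in ten; the ranking is the same both times: the dimethylcarbamoyl member lies lower at M06-2X/def2-TZVP and at ωB97M-V/def2-TZVP.

How often such an estimate holds was counted on some computed cases of the class; for further cases it may hold less often.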